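The ring of atoms in which the bonds change can be picked out of the drawing itself: `C1C[N+:8]([O-:9])=[CH:6]C1.FC[C:5]#[CH:4]>>FC[C:5]1=[CH:4][C@H:6]2CCC[N:8]2[O:9]1`. Five atoms make it up: C6, N8 and O9 of the nitrone `[O-][N+]1=CCCC1`, and C4 and C5 of the alkyne `C#CCF`. The step drawn here, read from left to right, is a 1,3-dipolar cycloaddition of a nitrone to an alkyne.

In the nitrone, a double bond joins N8 and C6, both members of a five-membered ring that three methylene groups complete. C6 carries one hydrogen. N8 carries the positive charge, and O9, bonded to N8 alone, carries the negative one. In the alkyne, C4 is the end carbon with its hydrogen, and C5 carries the fluoromethyl group. Two bonds form: C6-C4, which ties the nitrone carbon to the hydrogen-bearing alkyne carbon, and O9-C5, which ties the oxygen to the carbon with the fluoromethyl group. C6-N8 drops to a single bond, and the triple bond C4-C5 is drawn as a double bond in the product `FC[C:5]1=[CH:4][C@H:6]2CCC[N:8]2[O:9]1`. That product has two five-membered rings sharing C6-N8, and its drawing gives C6 a defined handedness. Neither the fluorine nor the three methylene groups carry a bond drawn as changing.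

Reading the drawing gets a chemist this far; the rest takes the calculation. Here the level is B3LYP-D3(BJ)/def2-SVP in the gas phase, energies are told in electronic energy and a barrier is measured from the complex of the two partners, save where something else is named. The bond orders are of Wiberg's kind, in the IAO basis. Take C6-C4 and O9-C5 on the climb. Once 24% of the stretch of the path in which the bonds change lies behind, the electronic energy at B3LYP-D3(BJ)/def2-SVP in the gas phase has come to 10.1 kcal/mol above the complex of the two partners; C6-C4 measures 2.35 Å (bond order 0.17), O9-C5 measures 2.30 Å (0.14).

Where does the transition state lie? The transition state is reached at 40% of the stretch of the path in which the bonds change. How high is that point? The climb to it comes out as a barrier of 12.7 kcal/mol above the complex of the two partners, in electronic energy at B3LYP-D3(BJ)/def2-SVP in the gas phase. Right beside it stands a barrier of 15.5 kcal/mol above the complex of the two partners, in electronic energy at ωB97M-V/def2-TZVP//B3LYP-D3(BJ)/def2-SVP in the gas phase.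

How far have the two forming bonds come at the transition state, counted by bond order? The two forming bonds have made 32% of their change in bond order at the transition state, on average: by that measure (under 40% early, over 60% late) it is early; where it lies on the way, in per cent of the stretch, is another measure. The path runs in one stage.

Now back to C6-C4 and O9-C5, on the far side of the transition state. Once 96% of the stretch of the path in which the bonds change lies behind, the electronic energy at B3LYP-D3(BJ)/def2-SVP in the gas phase has come to 28.2 kcal/mol below the complex of the two partners; C6-C4 measures 1.57 Å (bond order 0.96), O9-C5 measures 1.47 Å (0.96). From the point at 96% of that stretch the energy has 14.6 kcal/mol yet to fall to the minimum at the product end of the path. Overall the step has a reaction energy of -42.8 kcal/mol between the minima at the two ends of the path, in electronic energy at B3LYP-D3(BJ)/def2-SVP in the gas phase.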